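Let us begin with what the two paths share. On both of them you start from `C=CCOC(=C)C=O` and you finish at `C=CCCC(=O)C=O`. Here is the reaction with its reacting atoms labelled: `O=C[C:1]([O:6][CH2:3][CH:7]=[CH2:4])=[CH2:9]>>O=C[C:1](=[O:6])[CH2:9][CH2:4][CH:7]=[CH2:3]`.

Read the drawing as you would read any other. What is attached to what? C1 carries the aldehyde group, the oxygen O6, and the methylene end C9 through a double bond. O6 is joined to C3, C3 is joined to C7, and C7 is joined to C4 through a second carbon-carbon double bond. Now read the product side. The chain there runs C1, C9, C4, C7, C3, and O6 sits on C1 as a carbonyl oxygen. The aldehyde group on C1 is drawn alike on both sides.

So what has to change? C9-C4 forms and O6-C3 breaks: one bond made, one bond lost. In the drawing, C1-O6 rises to a double bond and C3-C7 rises to a double bond, while C9-C1 drops to a single bond and C7-C4 drops to a single bond. Now walk round the atoms you have just named: C9, C1, O6, C3, C7, C4, and back to C9. That is a ring of six atoms, and every change lies on it.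

Where, then, is the fork, if both paths make and break the same bonds? It lies in the shape of that ring at the saddle point. On the chair path the six atoms lie roughly as in the chair form of cyclohexane, and on the boat path they lie roughly as in the boat form. The drawing of the reaction cannot tell you anything about this, and it leaves three questions open. How high is the barrier on each path? What do the two saddle points have in common? And in what do they differ?

You need a yardstick for bonds and charges: bond orders are Wiberg bond orders in the IAO basis and charges are IAO charges, at B3LYP-D3(BJ)/def2-SVP. Take the chair path up to its saddle point, then the boat path up to its own, and ask where you stand on each. The transition state is central in both paths. Set the two saddle points side by side, and the two paths are about the same in the mean share of their change in bond order that the two forming and breaking bonds have made, the charge on O6, the charge on C3 and the charge on C4, all at the transition state.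

Now the energies. The level is ωB97M-V/def2-TZVP//B3LYP-D3(BJ)/def2-SVP in the gas phase and the energies are given in electronic energy, unless something else is named; a barrier is counted from the reactant at its lowest located minimum. How high are the two barriers, then? From the boat path to the chair path the barrier in electronic energy above the reactant at its lowest located minimum at ωB97M-V/def2-TZVP//B3LYP-D3(BJ)/def2-SVP in the gas phase goes down by 5.3 kcal/mol, from 35.9 kcal/mol to 30.6 kcal/mol. That gives you the verdict on the two routes: the chair path is favoured over the boat path, of the paths computed. And what about the far end of each route, the product? The reaction energy in electronic energy between the separate, relaxed molecules of the two sides at ωB97M-V/def2-TZVP//B3LYP-D3(BJ)/def2-SVP in the gas phase on the boat path, -16.0 kcal/mol, and that on the chair path, -16.0 kcal/mol, are about the same.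

What, then, differs at the two saddle points? Take the balance between the bond being made and the bond being lost. The synchronicity at the boat transition state, 0.71, is smaller than that at the chair transition state, 0.83. Which of C9-C4 and O6-C3 has come further on the boat path? At the boat transition state, C9-C4 is less advanced than O6-C3. And what of C9, the atom that takes on the new bond? The charge on C9 at the boat transition state, -0.31 e, is more negative than that at the chair transition state, -0.28 e.

One pair of barriers remains for you to set beside the first pair. The barrier in electronic energy above the reactant at its lowest located minimum at B3LYP-D3(BJ)/def2-SVP in the gas phase on the boat path, 30.6 kcal/mol, is higher than that on the chair path, 26.4 kcal/mol.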